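Bonds to make and break in `N#Cc1ccc(C[N+:5]([B-:9](F)(F)[CH2:4][CH:7]=[CH2:2])=[CH2:3])cc1>>N#Cc1ccc(C[N:5]([B:9](F)F)[CH2:3][CH2:2][CH:7]=[CH2:4])cc1`: C2-C3 has to form and C4-B9 has to break. Reading the left side: B9 carries two fluorines, N5 and the allyl chain C4, C7, C2, with its double bond between C7 and C2. N5 is double-bonded to C3 and also holds the cyanobenzyl group; formally N5 is positive and B9 negative. On the right side neither atom has a formal charge, B9 keeps its two fluorines and its link to N5, and a chain runs from N5 through C3, C2 and C7 out to C4. In the same step C7-C4 rises to a double bond, C2-C7 drops to a single bond and N5-C3 drops to a single bond. Going round C2, C7, C4, B9, N5, C3 and back to C2 traces the loop in which all this happens. As drawn, from left to right, this step is a transfer of the allyl group from boron to the imine carbon within the adduct of an allylborane with an imine, over a ring of six, giving an aminoborane.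

Open questions for later me. How high is the saddle point? From which minimum does the count start? What happens to the number when the structures stay and the level of theory changes? And where does the step end in energy?

Conventions now: the setting, unless another is named: electronic energy, ωB97M-V/def2-TZVP//B3LYP-D3(BJ)/def2-SVP, the gas phase, with a barrier measured from the reactant at its lowest located minimum. The climb comes out as a 7.4 kcal/mol barrier above the reactant at its lowest located minimum, in electronic energy at ωB97M-V/def2-TZVP//B3LYP-D3(BJ)/def2-SVP in the gas phase.

Starting point next. The reactant is one molecule, so no pair of partners enters the count. The other zero to note is the minimum at the reactant end of the path. Counted from there, the calculation has a 7.4 kcal/mol barrier above the minimum at the reactant end of the path, in electronic energy at ωB97M-V/def2-TZVP//B3LYP-D3(BJ)/def2-SVP in the gas phase.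

Now the level of theory, on unchanged structures: keeping the structures of the saddle point and of the minima on both sides as B3LYP-D3(BJ)/def2-SVP gave them, the barrier in electronic energy above the reactant at its lowest located minimum in the gas phase is 4.7 kcal/mol at B3LYP-D3(BJ)/def2-SVP, 4.2 kcal/mol at B3LYP-D3(BJ)/6-31G(d), 2.7 kcal/mol at PBE0-D3(BJ)/def2-SVP, 6.0 kcal/mol at ωB97X-D/def2-SVP and 7.4 kcal/mol at ωB97M-V/def2-TZVP.

Each alternative can also go beside the level that supplied the geometries. A change of basis set comes up with the functional kept: set against B3LYP-D3(BJ)/def2-SVP, B3LYP-D3(BJ)/6-31G(d)//B3LYP-D3(BJ)/def2-SVP moves the barrier, counted from the reactant at its lowest located minimum, by 0.5 kcal/mol: the two values count as about the same; both barriers are in electronic energy in the gas phase. Next, a change of functional: set against B3LYP-D3(BJ)/def2-SVP, PBE0-D3(BJ)/def2-SVP//B3LYP-D3(BJ)/def2-SVP lowers the barrier, counted from the reactant at its lowest located minimum, by 2.0 kcal/mol; both barriers are in electronic energy in the gas phase. One more functional: set against B3LYP-D3(BJ)/def2-SVP, ωB97X-D/def2-SVP//B3LYP-D3(BJ)/def2-SVP raises the barrier, counted from the reactant at its lowest located minimum, by 1.3 kcal/mol; both barriers are in electronic energy in the gas phase.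

Last, where the step leads.

The step has a reaction energy that comes to -26.7 kcal/mol between the minima at the two ends of the path, in electronic energy at ωB97M-V/def2-TZVP//B3LYP-D3(BJ)/def2-SVP in the gas phase.

The path shows a reaction energy that comes to -25.1 kcal/mol between the minima at the two ends of the path, in electronic energy at B3LYP-D3(BJ)/def2-SVP in the gas phase.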